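Here is today's step: `Fc1cccc([C:3]#[N+:6][O-:5])c1.C[C:9]#[C:7]C=O>>C[c:9]1[c:3](-c2cccc(F)c2)[n:6][o:5][c:7]1C=O`. Start with what you can read off the drawing. On the left, C3 carries a phenyl ring with a fluorine in the meta position, and a triple bond ties C3 to N6. N6 has a formal plus charge, and O5, bonded to it, has a formal minus charge. What sits on the other partner? C9 carries a methyl group, C7 carries an aldehyde group, and a triple bond joins the two. Now look at the right-hand side. Which bonds are new? Two bonds form, C3-C9 and O5-C7. The five atoms C3, N6, O5, C7 and C9 make up a ring in the product, with the methyl group still on C9 and the aldehyde group still on C7.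

The step drawn here, read from left to right, is a 1,3-dipolar cycloaddition of a nitrile oxide to an alkyne. At the saddle point the reacting atoms form a ring of five atoms. That saddle point and the minima on both sides were optimised at B3LYP-D3(BJ)/def2-SVP, and every other level you meet today is a single point on those geometries. How high is the barrier on these geometries? And how far does that number differ when you change the level?

The setting, unless another is named: electronic energy, B3LYP-D3(BJ)/def2-SVP, the gas phase, with a barrier measured from the separated molecules. The calculation gives a barrier of 11.1 kcal/mol at B3LYP-D3(BJ)/def2-SVP in the gas phase, in electronic energy, above the separated molecules. The whole step carries a reaction energy of -81.0 kcal/mol at B3LYP-D3(BJ)/def2-SVP in the gas phase, in electronic energy, between the separate, relaxed molecules of the two sides.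

Start with a swap of the basis set alone. This swap brings you a barrier of 8.9 kcal/mol at B3LYP-D3(BJ)/6-31G(d)//B3LYP-D3(BJ)/def2-SVP in the gas phase, in electronic energy, above the separated molecules. Beside it stands a reaction energy of -84.1 kcal/mol at B3LYP-D3(BJ)/6-31G(d)//B3LYP-D3(BJ)/def2-SVP in the gas phase, in electronic energy, between the separate, relaxed molecules of the two sides. As a shift, going from B3LYP-D3(BJ)/def2-SVP to B3LYP-D3(BJ)/6-31G(d)//B3LYP-D3(BJ)/def2-SVP, in electronic energy in the gas phase, lowers the barrier, counted from the separated molecules, by 2.2 kcal/mol.

Now return to the basis set of the geometry's own level. What do the two other levels with that basis set give? The first yields a barrier of 18.7 kcal/mol at B3LYP/def2-SVP//B3LYP-D3(BJ)/def2-SVP in the gas phase, in electronic energy, above the separated molecules, paired with a reaction energy of -73.3 kcal/mol at B3LYP/def2-SVP//B3LYP-D3(BJ)/def2-SVP in the gas phase, in electronic energy, between the separate, relaxed molecules of the two sides. You can write that as a shift too: going from B3LYP-D3(BJ)/def2-SVP to B3LYP/def2-SVP//B3LYP-D3(BJ)/def2-SVP, in electronic energy in the gas phase, raises the barrier, counted from the separated molecules, by 7.6 kcal/mol. The second yields a barrier of 11.3 kcal/mol at PBE0-D3(BJ)/def2-SVP//B3LYP-D3(BJ)/def2-SVP in the gas phase, in electronic energy, above the separated molecules, paired with a reaction energy of -88.3 kcal/mol at PBE0-D3(BJ)/def2-SVP//B3LYP-D3(BJ)/def2-SVP in the gas phase, in electronic energy, between the separate, relaxed molecules of the two sides. Here, going from B3LYP-D3(BJ)/def2-SVP to PBE0-D3(BJ)/def2-SVP//B3LYP-D3(BJ)/def2-SVP, in electronic energy in the gas phase, moves the barrier, counted from the separated molecules, by 0.2 kcal/mol: the two values count as about the same.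

Two levels remain, and they share one basis set. What do you find there? One gives a barrier of 18.5 kcal/mol at M06-2X/def2-TZVP//B3LYP-D3(BJ)/def2-SVP in the gas phase, in electronic energy, above the separated molecules, paired with a reaction energy of -78.7 kcal/mol at M06-2X/def2-TZVP//B3LYP-D3(BJ)/def2-SVP in the gas phase, in electronic energy, between the separate, relaxed molecules of the two sides. Its shift reads like this: going from B3LYP-D3(BJ)/def2-SVP to M06-2X/def2-TZVP//B3LYP-D3(BJ)/def2-SVP, in electronic energy in the gas phase, raises the barrier, counted from the separated molecules, by 7.4 kcal/mol. The other gives a barrier of 15.0 kcal/mol at ωB97M-V/def2-TZVP//B3LYP-D3(BJ)/def2-SVP in the gas phase, in electronic energy, above the separated molecules, paired with a reaction energy of -83.8 kcal/mol at ωB97M-V/def2-TZVP//B3LYP-D3(BJ)/def2-SVP in the gas phase, in electronic energy, between the separate, relaxed molecules of the two sides. For this last one, going from B3LYP-D3(BJ)/def2-SVP to ωB97M-V/def2-TZVP//B3LYP-D3(BJ)/def2-SVP, in electronic energy in the gas phase, raises the barrier, counted from the separated molecules, by 3.9 kcal/mol.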